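Look at the five-membered ring on the left of this reaction with me: `C[C:9]1=[C:8](CC#N)[CH2:7][C:4](=[O:6])[CH2:1]1>>C[C:9]([C:8](CC#N)=[CH2:7])=[CH2:1].[C-:4]#[O+:6]`. What do you see around the reacting atoms? The carbonyl carbon C4, double-bonded to O6, has a methylene on each side, C1 and C7. C1 is joined to C9, which carries a methyl group. C7 is joined to C8, which carries a cyanomethyl group. C8 and C9 share the ring's double bond.

Which bonds have to change? C1-C4 and C7-C4 break, and C4 leaves with O6 as carbon monoxide. C7-C8 rises to a double bond, C9-C1 rises to a double bond, and C8-C9 drops to a single bond.

As drawn, from left to right, this step is a cheletropic loss of carbon monoxide from a cyclic ketone to a diene.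

How hard should that be? The forecaster reasoned that two strong carbon-carbon single bonds must weaken at once. It expected the carbonyl carbon to travel a long way before the diene could develop its conjugation. The forecaster reasoned that the methyl and cyanomethyl groups would do little to help. It thought the cyano group would be a spectator. And the energy of the whole step? The forecaster reasoned that the products would gain the triple bond of carbon monoxide and a conjugated diene. It expected these gains to be set against the loss of a tetrasubstituted alkene and two ordinary carbon-carbon bonds. The forecaster concluded that the step should be clearly uphill.

Now you need the terms of the count. The level is ωB97M-V/def2-TZVP//B3LYP-D3(BJ)/def2-SVP in the gas phase and the energies are given in electronic energy, unless something else is named; a barrier is counted from the reactant at its lowest located minimum.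

So how high is the climb? The calculation gives a 58.0 kcal/mol barrier in electronic energy above the reactant at its lowest located minimum at ωB97M-V/def2-TZVP//B3LYP-D3(BJ)/def2-SVP in the gas phase. On the height of that climb, the blind forecast of 50.0 kcal/mol for the barrier in electronic energy above the reactant at its lowest located minimum at ωB97M-V/def2-TZVP//B3LYP-D3(BJ)/def2-SVP in the gas phase came out 8.0 kcal/mol too low.

What happens if you keep the structures and change the method? Keeping the structures of the saddle point and of the minima on both sides as B3LYP-D3(BJ)/def2-SVP gave them, the barrier in electronic energy above the reactant at its lowest located minimum in the gas phase is 55.9 kcal/mol at B3LYP-D3(BJ)/def2-SVP, 52.5 kcal/mol at B3LYP-D3(BJ)/def2-TZVP, 57.0 kcal/mol at M06-2X/6-31G(d), 59.6 kcal/mol at PBE0-D3(BJ)/def2-TZVP and 58.0 kcal/mol at ωB97M-V/def2-TZVP.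

Now set three of these against the level that produced the geometries. To start with, going from B3LYP-D3(BJ)/def2-SVP to B3LYP-D3(BJ)/def2-TZVP//B3LYP-D3(BJ)/def2-SVP, in electronic energy in the gas phase, lowers the barrier, counted from the reactant at its lowest located minimum, by 3.4 kcal/mol. Next, going from B3LYP-D3(BJ)/def2-SVP to M06-2X/6-31G(d)//B3LYP-D3(BJ)/def2-SVP, in electronic energy in the gas phase, raises the barrier, counted from the reactant at its lowest located minimum, by 1.1 kcal/mol. The third comparison is this: going from B3LYP-D3(BJ)/def2-SVP to PBE0-D3(BJ)/def2-TZVP//B3LYP-D3(BJ)/def2-SVP, in electronic energy in the gas phase, raises the barrier, counted from the reactant at its lowest located minimum, by 3.7 kcal/mol.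

And if you surround the molecule with a continuum? Take the four cases one at a time. In the opening case, going from the gas phase to a conductor-like polarizable continuum model of toluene at B3LYP-D3(BJ)/def2-SVP, in electronic energy, raises the barrier, counted from the reactant at its lowest located minimum, by 1.4 kcal/mol. Then, going from the gas phase to the SMD (solvation model based on density) continuum model of toluene at B3LYP-D3(BJ)/def2-SVP, in electronic energy, raises the barrier, counted from the reactant at its lowest located minimum, by 3.6 kcal/mol. In the third case, going from the gas phase to a conductor-like polarizable continuum model of acetonitrile at B3LYP-D3(BJ)/def2-SVP, in electronic energy, raises the barrier, counted from the reactant at its lowest located minimum, by 2.6 kcal/mol. In the fourth, going from the gas phase to the SMD (solvation model based on density) continuum model of acetonitrile at B3LYP-D3(BJ)/def2-SVP, in electronic energy, raises the barrier, counted from the reactant at its lowest located minimum, by 4.6 kcal/mol.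

Where does the step lead you? The path closes with a reaction energy in electronic energy between the minima at the two ends of the path at ωB97M-V/def2-TZVP//B3LYP-D3(BJ)/def2-SVP in the gas phase that comes to 25.8 kcal/mol. Beside it stands a reaction energy in electronic energy between the minima at the two ends of the path at B3LYP-D3(BJ)/def2-SVP in the gas phase that comes to 30.7 kcal/mol. The last figure is a reaction energy in electronic energy between the separate, relaxed molecules of the two sides at ωB97M-V/def2-TZVP//B3LYP-D3(BJ)/def2-SVP in the gas phase that comes to 25.2 kcal/mol. The blind forecast of 22.0 kcal/mol for the reaction energy in electronic energy between the separate, relaxed molecules of the two sides at ωB97M-V/def2-TZVP//B3LYP-D3(BJ)/def2-SVP in the gas phase came out 3.2 kcal/mol too low.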